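What can be said before any calculation? The reaction as drawn is `[CH2:2]=[CH:9][CH:7]=[CH2:6].COc1ccccc1[CH:3]=[O:8]>>COc1ccccc1[C@H:3]1[CH2:2][CH:9]=[CH:7][CH2:6][O:8]1`. The diene `[CH2:2]=[CH:9][CH:7]=[CH2:6]` carries no substituent. Its partner `COc1ccccc1[CH:3]=[O:8]` is an aldehyde whose carbonyl carbon C3 is bonded straight to a benzene ring, with a methoxy group on the neighbouring ring carbon. In `[O:8]=[CH:3]c1ccccc1Cl` a chlorine atom stands in that place. Two bonds form, C2-C3 and C6-O8. The group that varies, 2-methoxyphenyl in one member and 2-chlorophenyl in the other, sits directly on C3, an atom that gains a bond.

What should that change do? The forecaster reasoned that the barrier would depend on how electrophilic C3 is. It thought the chloro group would make the aldehyde more electrophilic. It thought the methoxy group would feed density onto the carbonyl carbon and make C3 less electrophilic. The forecaster expected the 2-chlorophenyl member to have the lower barrier and the 2-methoxyphenyl member to lie above it. It guessed a size for that gap as well.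

The level is ωB97M-V/def2-TZVP//B3LYP-D3(BJ)/def2-SVP in the gas phase, the energies are given in electronic energy and a barrier is counted from the separated molecules, unless something else is named. As to the ranking of the two members, the blind forecast that the 2-chlorophenyl member would have the lower barrier holds: the barrier in electronic energy above the separated molecules at ωB97M-V/def2-TZVP//B3LYP-D3(BJ)/def2-SVP in the gas phase for the 2-chlorophenyl member, 25.3 kcal/mol, is lower than that for the 2-methoxyphenyl member, 26.7 kcal/mol. The blind forecast of 1.5 kcal/mol for the gap by which the 2-chlorophenyl member would lie below the other, both barriers taken in electronic energy above the separated molecules at ωB97M-V/def2-TZVP//B3LYP-D3(BJ)/def2-SVP in the gas phase, came out 0.1 kcal/mol too large, which counts as a hit.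

What separates the two barriers, member against member? The barrier in electronic energy above the separated molecules at ωB97M-V/def2-TZVP//B3LYP-D3(BJ)/def2-SVP in the gas phase of the 2-methoxyphenyl member lies 1.4 kcal/mol above that of the 2-chlorophenyl member.

What has to be known next is the shape of each transition state. Both are exo, and in each the reacting atoms form a ring of six atoms. How far has each forming bond come? A yardstick is needed before that can be answered: the bond orders are of Wiberg's kind, in the IAO basis, at B3LYP-D3(BJ)/def2-SVP. The bond to ask about is C2-C3, which ends on the carbon carrying the varied group; its partner is C6-O8. Which of them is further along in the 2-chlorophenyl member? C2-C3 and C6-O8 are about equally far along at the transition state of the 2-chlorophenyl member. And in the 2-methoxyphenyl member? C6-O8 and C2-C3 are about equally far along at the transition state of the 2-methoxyphenyl member.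

Where on the path does each transition state lie? The transition state is central in both members. The lengths of the forming bonds and the evenness of their progress remain to be checked. The two members are about the same in the C2-C3 distance, the C6-O8 distance, the mean share of their change in bond order that the two forming bonds have made and the synchronicity, all at the transition state.

Where does the step end? The ring closes to `COc1ccccc1[C@H]1CC=CCO1` in one member and `Clc1ccccc1[C@H]1CC=CCO1` in the other, each a six-membered ring holding one oxygen. How do the two end points compare in energy? The reaction energy in electronic energy between the separate, relaxed molecules of the two sides at ωB97M-V/def2-TZVP//B3LYP-D3(BJ)/def2-SVP in the gas phase for the 2-methoxyphenyl member, -24.9 kcal/mol, is higher than that for the 2-chlorophenyl member, -26.5 kcal/mol.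

One last question concerns the method: what do the two barriers come to at the level of the geometries? The barrier in electronic energy above the separated molecules at B3LYP-D3(BJ)/def2-SVP in the gas phase for the 2-methoxyphenyl member, 21.6 kcal/mol, is higher than that for the 2-chlorophenyl member, 19.8 kcal/mol.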